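Let us look at what stands on the reacting atoms in `CC(=O)O[C:4]([CH:9]=[CH2:6])=[CH2:5].CC/[CH:7]=[N:3]/C>>CC[C@H:7]1[CH2:6][CH:9]=[C:4](OC(C)=O)[CH2:5][N:3]1C`. C4 carries the acetoxy group, and C5 is the methylene end right beside it. C9 carries one hydrogen, and C6 is the other methylene end. On the second molecule, C7 carries the ethyl group and one hydrogen, while N3 carries the methyl group.

Two bonds form, C6-C7 and C5-N3. C7-N3 drops to a single bond, as do C6-C9 and C4-C5, and C9-C4 rises to a double bond. The product as drawn is a ring of six atoms, with the acetoxy group still on C4 and the ethyl group on C7.

The step drawn here, read from left to right, is a hetero-Diels-Alder reaction of a diene with a heterodienophile.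

At the transition state the reacting atoms form a ring of six atoms, and its shape is endo, with ethyl as the reference group. The saddle point and the minima on both sides are optimised at B3LYP-D3(BJ)/def2-SVP, and every other level we discuss is a single point on those geometries. So we have two questions for the board. How high is this barrier, and how far does the number differ from level to level? And what becomes of the reaction energy?

We begin at home. The setting, unless another is named: electronic energy, B3LYP-D3(BJ)/def2-SVP, the gas phase, with a barrier measured from the separated molecules. For this step the calculation gives a 21.8 kcal/mol barrier in electronic energy above the separated molecules at B3LYP-D3(BJ)/def2-SVP in the gas phase. Between the two sides we have a reaction energy of -33.7 kcal/mol in electronic energy between the separate, relaxed molecules of the two sides at B3LYP-D3(BJ)/def2-SVP in the gas phase.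

Two functionals appear among our levels, and we take them one after another, going through the basis sets within each. What do we find with B3LYP-D3(BJ)/def2-TZVP on the geometries we already have? On those geometries the step has a 24.7 kcal/mol barrier in electronic energy above the separated molecules at B3LYP-D3(BJ)/def2-TZVP//B3LYP-D3(BJ)/def2-SVP in the gas phase. Beside it stands a reaction energy of -26.0 kcal/mol in electronic energy between the separate, relaxed molecules of the two sides at B3LYP-D3(BJ)/def2-TZVP//B3LYP-D3(BJ)/def2-SVP in the gas phase. In electronic energy in the gas phase, the change from B3LYP-D3(BJ)/def2-SVP to B3LYP-D3(BJ)/def2-TZVP//B3LYP-D3(BJ)/def2-SVP raises the barrier, counted from the separated molecules, by 2.9 kcal/mol.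

Now we change functional and write up ωB97X-D/6-311+G(d,p). Here the step has a 26.4 kcal/mol barrier in electronic energy above the separated molecules at ωB97X-D/6-311+G(d,p)//B3LYP-D3(BJ)/def2-SVP in the gas phase. For the two sides we write down a reaction energy of -36.1 kcal/mol in electronic energy between the separate, relaxed molecules of the two sides at ωB97X-D/6-311+G(d,p)//B3LYP-D3(BJ)/def2-SVP in the gas phase. In electronic energy in the gas phase, the change from B3LYP-D3(BJ)/def2-SVP to ωB97X-D/6-311+G(d,p)//B3LYP-D3(BJ)/def2-SVP raises the barrier, counted from the separated molecules, by 4.6 kcal/mol.

One level remains on the board, ωB97X-D/def2-TZVP. On the same geometries the step comes to a 27.9 kcal/mol barrier in electronic energy above the separated molecules at ωB97X-D/def2-TZVP//B3LYP-D3(BJ)/def2-SVP in the gas phase. The two sides are separated by a reaction energy of -34.4 kcal/mol in electronic energy between the separate, relaxed molecules of the two sides at ωB97X-D/def2-TZVP//B3LYP-D3(BJ)/def2-SVP in the gas phase. In electronic energy in the gas phase, the change from B3LYP-D3(BJ)/def2-SVP to ωB97X-D/def2-TZVP//B3LYP-D3(BJ)/def2-SVP raises the barrier, counted from the separated molecules, by 6.1 kcal/mol.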